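The forecaster could see the drawn molecules, the bonds that change and what was asked of it, and it could see no number of the calculation. The reaction as drawn is `s1c2ccccc2c(/[CH:6]=[N:9]/c2ccc(cc2)F)c1-c1cccc(Cl)c1.[C:3]1(CCOC[CH:2]=1)[N:4]1[C@H]([C:8]([OH:5])=O)CCC1>>C1[C@H:2]([C@@H:6]([NH:9]c2ccc(cc2)F)c2c3ccccc3sc2-c2cccc(Cl)c2)/[C:3](CCO1)=[N+:4]1\[C@@H](CCC1)[C:8]([O-:5])=O`.

As drawn, the step is an addition of a proline enamine to an imine.

What do the structures show? The substrate is an imine: C6 carries a fused sulfur-containing ring system that bears a chlorophenyl group, and N9 carries a para-fluorophenyl ring. In the pyranone proline enamine, the carbon-carbon double bond lies in a six-membered ring that holds one oxygen. The nitrogen of the enamine belongs to a five-membered proline ring, and that ring carries the carboxylic acid. In the product, C6-C2 forms, N9-H5 forms and H5-O5 breaks. C3-C2 falls to a single bond, N4-C3 becomes double, and N9-C6 drops to a single bond. The product carries a positive charge on N4 and a negative charge on O5.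

Where should H5 stand at the transition state, and what should the step cost? The forecaster reasoned that charge separation would be costly here. It reasoned that the carbon-carbon bond could progress only if the acid neutralised the negative charge developing on N9. It judged that the carboxylate would be a poor resting place. It expected H5 near the middle of the span from O5 to N9, somewhat closer to O5. For the barrier, the forecaster expected a cost for the bond changes themselves. It also expected a gain from the contact of the two large partners. It reasoned that these effects should largely cancel, and that a positive barrier should remain.

How large is the barrier, then? The structures and energies are those of a neural network potential, OrbMol v2. Gas-phase electronic energy is meant, counted from the separate molecules, save where noted. The calculation puts the step at a barrier of 5.9 kcal/mol. The blind guess of 4.0 kcal/mol for the barrier came out 1.9 kcal/mol too low. The path was followed from one starting conformer.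

And the energy of the product side? The step comes with a reaction energy of -11.3 kcal/mol between the separated, relaxed molecules of both sides.

How far have the heavy-atom bonds changed at the saddle point? The bond orders are of Wiberg's kind, by GFN2-xTB. The forming carbon-carbon bond has C6-C2 of length 1.58 Å at the end of the path against C6-C2 at 2.21 Å in the transition structure. Its strength there is a bond order of 0.33 for C6-C2. The enamine part shows a bond order of 1.37 for C3-C2 and a bond order of 1.38 for N4-C3. The imine part shows a bond order of 1.34 for N9-C6, and the carboxyl group shows a bond order of 1.44 for O5-C8.

What remains is H5 between O5 and N9. Its two bonds show a bond order of 0.08 for H5-O5 and a bond order of 0.81 for N9-H5. The oxygen side has H5-O5 measuring 0.99 Å at the path's start against H5-O5 at 1.66 Å at the transition state. The guess of 1.20 Å for H5-O5 came out 0.46 Å too short. The nitrogen side has N9-H5 measuring 1.02 Å at the path's product end against N9-H5 at 1.04 Å in the transition structure. The guess of 1.33 Å for N9-H5 lay 0.29 Å too long. The potential approximates ωB97M-V with def2-TZVPD. To agree with DFT on similar steps, the energy of the saddle point was lowered by three tenths of a kcal/mol.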